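We begin at the reactant end of the path, before any bond has started to change. The reaction as drawn is `c1cc([C:10]([CH:2]=[C:8]=[O:4])=[O:7])ccn1.C[C:9]#[C:1]C>>C[c:9]1[o:7][c:10](-c2ccncc2)[cH:2][c:8](=[O:4])[c:1]1C`. The step drawn here, read from left to right, is a [4+2] cycloaddition of an alpha-oxoketene with an alkyne to a 4H-pyran-4-one.

One reactant is `c1cc([C:10]([CH:2]=[C:8]=[O:4])=[O:7])ccn1`. Its reacting atoms form an open chain: O4 is double-bonded to C8, C8 is double-bonded to C2, C2 is singly bonded to C10, and C10 is double-bonded to O7. C8 carries O4 and C2 and bears no hydrogen. C2 stands between C8 and C10 and bears one hydrogen. C10 is the carbonyl carbon, and its third substituent is a pyridine ring, attached through the ring carbon across from the ring nitrogen. That ring carries no other group.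

The other reactant is `C[C:9]#[C:1]C`. C9 and C1 are joined by a triple bond, and each bears one methyl group. The two alkyne carbons carry the same group, and the labels alone tell them apart in the drawing.

The product is `C[c:9]1[o:7][c:10](-c2ccncc2)[cH:2][c:8](=[O:4])[c:1]1C`. Its new ring is six-membered and holds one oxygen atom. Going round that ring, one meets O7, C9, C1, C8, C2 and C10, and then O7 again. The substituents remain on the atoms that bore them: a methyl group on C9, a methyl group on C1, a hydrogen on C2 and the pyridine ring on C10. O4 is now the carbonyl oxygen on the ring carbon C8.

Two bonds form between the reactants: O7-C9 and C8-C1. No bond between two atoms is lost, and the other changes that the drawing shows are changes of order. Taking the product ring with localised bonds, C10-C2 rises to a double bond. O7-C10 drops to a single bond, and so does C2-C8. The triple bond C9-C1 becomes a double bond, and it stays in the ring between the two methyl-bearing carbons.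

At B3LYP-D3(BJ)/def2-SVP in the gas phase: electronic energies, counted from the complex of the two partners; a bond's progress is the share made of its change in Wiberg bond order between the path's two ends. 20.4 kcal/mol up to the saddle point, -54.1 kcal/mol from end to end of the path. At the saddle point O7-C9 measures 2.41 Å (bond order 0.10) and C8-C1 measures 1.86 Å (bond order 0.49). There the two forming bonds have come 28% of their way on the mean; in its class, 102 steps computed alike, the median is 24% and eight of ten lie between 15% and 27%: this step lies at the upper edge of that span, within a point of its end. Up to a reaction energy of -58.8 kcal/mol, their median, these steps make up the more downhill half, with saddle points at a median of 21%; the other half at 26%: in this class the bonds have come less far at the saddle points of the more downhill steps; this step is of the less downhill half. Taken class by class, 116 classes computed alike: the classes' saddle points lie at a median of 27% in the third with the most downhill median reaction energies (-107.7 kcal/mol to -31.9 kcal/mol), 40% in the middle third, 51% in the third at the uphill end (-6.0 kcal/mol to +37.8 kcal/mol); this step's class, at -58.8 kcal/mol, belongs to the first third; for related steps textbooks know this direction, the more downhill the earlier the saddle point, as the Hammond postulate. Of every 100 steps of this step's class 0 have the bond in O7-C9's place further along at the saddle point, 81 the one in C8-C1's place, and in 19 the two are level or no call can be made; in this step C8-C1 is the further along. On a next step of this step's class allow for 9 points to either side of the class's median: eight of ten or more of its steps lie within that; less far the more downhill that next step is.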